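`C[S@:8](=[O:6])[CH2:2]/[CH:4]=[CH:1]/c1cccc([N+](=O)[O-])c1`

Start with the sulfur. S8 carries a methyl group and the oxygen O6, and its third bond runs to the methylene carbon C2. Next to C2 stands C4, and C4 is double-bonded to C1, which carries a benzene ring with a nitro group in the meta position. The sulfur is a stereocentre as drawn. The step reads `C[S@:8](=[O:6])[CH2:2]/[CH:4]=[CH:1]/c1cccc([N+](=O)[O-])c1>>C[S:8][O:6][C@H:1](c1cccc([N+](=O)[O-])c1)[CH:4]=[CH2:2]`.

As drawn, from left to right, this step is a [2,3]-sigmatropic rearrangement of an allylic sulfoxide or selenoxide (the Mislow-Evans type).

Reading across the arrow, C1-O6 forms and C2-S8 breaks. C4-C2 rises to a double bond, C1-C4 drops to a single bond, and S8-O6 drops to a single bond. In the product, C1 holds the oxygen, the ring and a vinyl group, and the stereocentre now stands at C1, while the sulfur keeps its methyl group and stays bound to O6.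

The saddle point and the minima on both sides were optimised at B3LYP-D3(BJ)/def2-SVP. At that saddle point the reacting atoms form a ring of five atoms. Every other level here is a single-point energy on those structures. Anyone planning around this step has three questions. How high is the barrier? How far does that number differ from level to level? Does the product end up above or below the reactant?

Throughout, energies are given in electronic energy at B3LYP-D3(BJ)/def2-SVP in the gas phase and a barrier is counted from the reactant at its lowest located minimum, unless something else is named. The step has a 12.2 kcal/mol barrier above the reactant at its lowest located minimum, in electronic energy at B3LYP-D3(BJ)/def2-SVP in the gas phase. The same saddle point carries an 18.8 kcal/mol barrier above the reactant at its lowest located minimum, in electronic energy at B3LYP-D3(BJ)/def2-TZVP//B3LYP-D3(BJ)/def2-SVP in the gas phase. It also carries a 22.9 kcal/mol barrier above the reactant at its lowest located minimum, in electronic energy at PBE0-D3(BJ)/def2-TZVP//B3LYP-D3(BJ)/def2-SVP in the gas phase. A further reading of the step gives a 24.7 kcal/mol barrier above the reactant at its lowest located minimum, in electronic energy at M06-2X/def2-TZVP//B3LYP-D3(BJ)/def2-SVP in the gas phase. The calculation also assigns the step a 19.9 kcal/mol barrier above the reactant at its lowest located minimum, in electronic energy at ωB97X-D/6-311+G(d,p)//B3LYP-D3(BJ)/def2-SVP in the gas phase. The set closes with a 25.0 kcal/mol barrier above the reactant at its lowest located minimum, in electronic energy at ωB97M-V/def2-TZVP//B3LYP-D3(BJ)/def2-SVP in the gas phase.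

Now the balance between the two ends of the step, in the same order. The starting entry is a reaction energy that comes to -4.9 kcal/mol between the reactant and the product, each at its lowest located minimum, in electronic energy at B3LYP-D3(BJ)/def2-SVP in the gas phase. Next stands a reaction energy that comes to 7.7 kcal/mol between the reactant and the product, each at its lowest located minimum, in electronic energy at B3LYP-D3(BJ)/def2-TZVP//B3LYP-D3(BJ)/def2-SVP in the gas phase. The calculation then has a reaction energy that comes to 8.9 kcal/mol between the reactant and the product, each at its lowest located minimum, in electronic energy at PBE0-D3(BJ)/def2-TZVP//B3LYP-D3(BJ)/def2-SVP in the gas phase. After that comes a reaction energy that comes to 2.3 kcal/mol between the reactant and the product, each at its lowest located minimum, in electronic energy at M06-2X/def2-TZVP//B3LYP-D3(BJ)/def2-SVP in the gas phase. The step also shows a reaction energy that comes to -3.5 kcal/mol between the reactant and the product, each at its lowest located minimum, in electronic energy at ωB97X-D/6-311+G(d,p)//B3LYP-D3(BJ)/def2-SVP in the gas phase. The last entry is a reaction energy that comes to 3.3 kcal/mol between the reactant and the product, each at its lowest located minimum, in electronic energy at ωB97M-V/def2-TZVP//B3LYP-D3(BJ)/def2-SVP in the gas phase.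

What remains is the gap between each barrier and the one from the level that produced the structures, in that order again. To begin, with B3LYP-D3(BJ)/def2-SVP as the reference, B3LYP-D3(BJ)/def2-TZVP//B3LYP-D3(BJ)/def2-SVP gives a barrier, counted from the reactant at its lowest located minimum, that is 6.6 kcal/mol higher, in electronic energy in the gas phase. Then, with B3LYP-D3(BJ)/def2-SVP as the reference, PBE0-D3(BJ)/def2-TZVP//B3LYP-D3(BJ)/def2-SVP gives a barrier, counted from the reactant at its lowest located minimum, that is 10.7 kcal/mol higher, in electronic energy in the gas phase. Next in line, with B3LYP-D3(BJ)/def2-SVP as the reference, M06-2X/def2-TZVP//B3LYP-D3(BJ)/def2-SVP gives a barrier, counted from the reactant at its lowest located minimum, that is 12.5 kcal/mol higher, in electronic energy in the gas phase. After that, with B3LYP-D3(BJ)/def2-SVP as the reference, ωB97X-D/6-311+G(d,p)//B3LYP-D3(BJ)/def2-SVP gives a barrier, counted from the reactant at its lowest located minimum, that is 7.7 kcal/mol higher, in electronic energy in the gas phase. Finally, with B3LYP-D3(BJ)/def2-SVP as the reference, ωB97M-V/def2-TZVP//B3LYP-D3(BJ)/def2-SVP gives a barrier, counted from the reactant at its lowest located minimum, that is 12.8 kcal/mol higher, in electronic energy in the gas phase.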